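What sits on the reacting atoms? The step as drawn is `C[N-:5][N+:4]#[C:3]c1c(F)c(F)c(F)c(F)c1F.CS(=O)(=O)[C:7]#[N:6]>>CS(=O)(=O)[c:7]1[n:5](C)[n:4][c:3](-c2c(F)c(F)c(F)c(F)c2F)[n:6]1`. Here partner A is `C[N-:5][N+:4]#[C:3]c1c(F)c(F)c(F)c(F)c1F`, which bears C3, N4 and N5, and partner B is `CS(=O)(=O)[C:7]#[N:6]`, which bears N6 and C7. In partner A, C3 carries a phenyl ring with five fluorine atoms, N5 carries a methyl group, and N4 stands between them; N4 has a formal positive charge and N5 a formal negative charge. In partner B, C7 carries the methylsulfonyl group, and N6 is the end of the cyano group, with no substituent.

The step drawn here, read from left to right, is a 1,3-dipolar cycloaddition of a nitrile imine to a cyano group.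

Two bonds have to form: C3-N6 and N5-C7. The product holds a five-membered ring. What can the drawing alone leave open? How close the atoms come at the saddle point, which partner gives up electrons, and how high the climb is. None of this may be taken on trust, so each question gets its own answer.

Start with the geometry. The optimised saddle point, with a single imaginary frequency of 184i cm-1, has lengths of 2.44 Å for C3-N6 and 2.14 Å for N5-C7 at the transition state. Once the ring has closed, these bonds stand at a C3-N6 distance of 1.37 Å at the product end of the path and an N5-C7 distance of 1.35 Å.

Distances say nothing directly about bonding, so a second measure is needed. In what follows, the charges are IAO charges and the bond orders are of Wiberg's kind, in the IAO basis, at B3LYP-D3(BJ)/def2-SVP. How far has each new bond come? C3-N6 stands at 11% of its change in bond order at the transition state, and N5-C7 stands at 17% of its change in bond order. The two forming bonds have made 14% of their change in bond order on average. The saddle point also has a synchronicity of 0.77 at the transition state. And the old bonds of the partners? Here the calculation has N6-C7 with a bond order of 2.64 at the transition state, N4-N5 with a bond order of 1.46 and C3-N4 with a bond order of 2.06. Where between reactant and product does this point lie? This is an early transition state.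

Which partner gives electrons? Partner A has given up 0.19 e of charge at the transition state, and partner B has taken up 0.19 e of charge at the transition state. What do the frontier orbitals of the pair show? The gap from the HOMO of partner B to the LUMO of partner A at B3LYP-D3(BJ)/def2-SVP, 7.1 eV, is larger than the gap from the HOMO of partner A to the LUMO of partner B at B3LYP-D3(BJ)/def2-SVP, 5.1 eV.

Now the energy, and what it is counted against. Here the level is ωB97X-D/def2-TZVP//B3LYP-D3(BJ)/def2-SVP in the gas phase, energies are told in electronic energy and a barrier is measured from the complex of the two partners, save where something else is named. How high is the climb? The calculation gives a barrier that comes to 6.0 kcal/mol above the complex of the two partners, in electronic energy at ωB97X-D/def2-TZVP//B3LYP-D3(BJ)/def2-SVP in the gas phase. Where does the step end? It ends with a -89.5 kcal/mol reaction energy between the minima at the two ends of the path, in electronic energy at ωB97X-D/def2-TZVP//B3LYP-D3(BJ)/def2-SVP in the gas phase.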